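Let us put the step on the board: `CO[B:1](OC)[CH2:5]/[CH:2]=[CH:7]\C.C=C[CH:6]=[O:8]>>C=C[C@@H:6]([C@@H:7](C)[CH:2]=[CH2:5])[O:8][B:1](OC)OC`. Boron, B1, carries two methoxy groups and the methylene carbon C5. C5 is joined to C2, C2 is double bonded to C7, and C7 carries a methyl group. In the partner, C6 carries a vinyl group and is double bonded to O8. The step drawn here, read from left to right, is an allylboration of an aldehyde. Comparing the two sides, we see two bonds form, C7-C6 and B1-O8, and one break, C5-B1. In the same step C2-C5 rises to a double bond, while C7-C2 and O8-C6 each drop to a single bond.

Before any calculation, what might we say from these structures? The forecaster reasoned that all these changes would belong to one cyclic electron flow. It expected a single transition state, no intermediate and a path in one stage. The forecaster reasoned that C5-B1 would weaken only once the forming C7-C6 bond pushed electron density across the allyl fragment. It expected C7-C6 to change ahead of C5-B1. The forecaster reasoned that the methoxy groups would donate into boron and make it less eager. It thought boron would be a weak Lewis acid and that coordination would stabilize the complex only weakly. The forecaster expected C7-C6 still to be long at the transition state. It judged that transition state central.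

Now we follow the path. What follows is electronic energy at B3LYP-D3(BJ)/def2-SVP in the gas phase wherever nothing else is named, with each barrier counted from the complex of the two partners. Bond orders are Wiberg bond orders in the IAO basis and charges are IAO charges. In the calculation the transition state has the reacting atoms in a ring of six atoms, a chair. Where on the path does the transition state lie? The transition state lies at 57% of the stretch of the path in which the bonds change. As for its place, the blind forecast that the transition state would be central holds: judged by how far the bond changes have come, the transition state is central. Our eyes go to C7-C6, B1-O8 and C5-B1 at that saddle point. At 57% of the stretch of the path in which the bonds change the electronic energy at B3LYP-D3(BJ)/def2-SVP in the gas phase is 9.2 kcal/mol above the complex of the two partners, with C7-C6 at 2.25 Å (bond order 0.33), B1-O8 at 1.54 Å (0.72), C5-B1 at 1.77 Å (0.63).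

How high is that climb? The calculation gives a barrier in electronic energy above the complex of the two partners at B3LYP-D3(BJ)/def2-SVP in the gas phase that comes to 9.2 kcal/mol. Beside it stands a barrier in electronic energy above the complex of the two partners at ωB97M-V/def2-TZVP//B3LYP-D3(BJ)/def2-SVP in the gas phase that comes to 13.0 kcal/mol. Turning to the height, the blind forecast of 19.0 kcal/mol for the barrier in electronic energy above the complex of the two partners at B3LYP-D3(BJ)/def2-SVP in the gas phase lies 9.8 kcal/mol over the calculated value.

Do the bonds change in one sweep or in sequence? Along the path B1-O8 changes before C5-B1. And how do C7-C6 and C5-B1 stand along the path? C7-C6 reaches half of its change at 65% of the stretch of the path in which the bonds change, and C5-B1 reaches half of its change at 67% of that stretch. Now the sequence of those two bonds. The blind forecast that C7-C6 would change before C5-B1 along the path stays open: the calculation does not settle it. The forecast that the path would run in one stage holds: the path runs in one stage.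

Then we turn once again to C7-C6, B1-O8 and C5-B1. At 99% of the stretch of the path in which the bonds change the electronic energy at B3LYP-D3(BJ)/def2-SVP in the gas phase is 16.8 kcal/mol below the complex of the two partners, with C7-C6 at 1.58 Å (bond order 0.92), B1-O8 at 1.38 Å (1.06), C5-B1 at 2.41 Å (0.10). At 99% of that stretch the path is not yet at its end: the energy there lies 13.6 kcal/mol above the minimum at the product end of the path. The calculation gives a -30.4 kcal/mol reaction energy in electronic energy between the minima at the two ends of the path at B3LYP-D3(BJ)/def2-SVP in the gas phase.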